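`[Rh+2:3]<-1<-2<-3<-4(<-[cH]5[cH]4[cH]3[cH-]2[cH]51)(<-[n:4]1c(-c2[cH:1]cccc2)nc([C@H](O)CO)cc1C1CC1)[O:5]C(=[O:6])C(C)(C)C`

The pyrimidine nitrogen N4 sits on the metal Rh3, with a cyclopropyl group on the neighbouring ring carbon at one side and the aryl ring that holds C1 at the other; a diol arm stands on the far side of the pyrimidine. The step runs as follows: `[Rh+2:3]<-1<-2<-3<-4(<-[cH]5[cH]4[cH]3[cH-]2[cH]51)(<-[n:4]1c(-c2[cH:1]cccc2)nc([C@H](O)CO)cc1C1CC1)[O:5]C(=[O:6])C(C)(C)C>>[Rh+2:3]1<-2<-3<-4<-5(<-[O:5]=C(C(C)(C)C)[OH:6])(<-[cH]6[cH]5[cH]2[cH-]4[cH]63)<-[n:4]2c(C3CC3)cc([C@H](O)CO)nc2-c2[c:1]1cccc2` The step is a carbon-hydrogen cleavage at rhodium in which a bound carboxylate takes the hydrogen. At the start Rh3 carries cyclopentadienyl and pivalate. At the start C1 is within reach of Rh3, a contact that is not drawn. By the drawing, Rh3-C1 and H1-O6 form, and C1-H1 breaks. OrbMol v2 (a neural network potential) yielded both geometries and energies.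

With the drawing, the kind of step and a note on the starting form in hand, and no number, the forecaster reasoned that the contact between C1 and Rh3 had already paid for most of the costly opening of the carboxylate and rotation of the aryl ring. It took the remaining climb to cover only the passage of H1 from C1 to the free carbonyl oxygen O6, and judged that climb modest, with the cationic metal acidifying the held carbon-hydrogen bond and the electron-rich pivalate serving as a good internal base. The unsubstituted ring, less donating than a permethylated one, was thought to favour electrophilic activation, while the cyclopropyl group beside N4 crowded the metal only slightly and the diol arm lay remote. The forecaster placed the saddle point late in metal-carbon formation, as C1 was already near the metal, and pictured H1 as roughly shared. For the end, it set the gain of a strong metal-aryl bond and a new metallacycle against the loss of the stronger carboxylate-cation attraction of the gas phase, with the acid still held through O5. These effects seemed almost to cancel, leaving a slightly downhill step.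

OrbMol v2 was fitted to ωB97M-V/def2-TZVPD; a small network taught at this level on like steps corrected its electronic energies. Electronic energies include no zero-point energy, and a hydrogen moves in this step. The whole is a singly charged cation, computed without a counterion. Energies are gas-phase electronic energy, measured from the starting minimum. The calculated path takes a climb of 3.6 kcal/mol to the saddle point. The path was traced from a single initial conformer. The barrier is counted from the form with one free carboxylate arm, not from the chelate. The forecast of 10.0 kcal/mol for the barrier came out 6.4 kcal/mol too high. Counted from the start, the final form is 17.5 kcal/mol lower, and the final form faces a barrier of 21.1 kcal/mol for the way back. On the end minus the start the forecaster named -3.0 kcal/mol, which is 14.5 kcal/mol too high.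

Rh3-C1 passes from 2.47 Å through 2.20 Å at the saddle point to 2.02 Å. The guess of 2.18 Å for Rh3-C1 at the transition state turned out 0.02 Å too short. At the start C1-H1 is 1.09 Å, at the saddle point 1.27 Å. For C1-H1 in the transition state the forecast came to 1.36 Å, 0.09 Å too long. H1-O6 passes from 1.40 Å at the transition state to 0.98 Å at the end. The angle C1-H1-O6 measures 165° in the transition state. Rh3-O5 reads 2.06 Å at the saddle point, against 2.02 Å at the start and 2.13 Å at the end. At the transition state the angle O5-Rh3-C1 comes to 101°, and the angle N4-Rh3-C1 is 78° in the transition structure and 79° at the end.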